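How high is the barrier of the step `C=[C:1]([C:4](C)=O)[C:6](C)(C)[OH:5]>>C=[C:1]=[C:6](C)C.C[C:4](=O)[OH:5]`, and what does its transition state look like?

The forecaster thought that the acetyl carbon C4 would move from C1 over to O5 while C6 let go of that oxygen. As drawn, C1 carries a methylene end, the acetyl group and C6, and C6 carries two methyl groups and the hydroxyl oxygen O5. C4-O5 forms, C4-C1 and C6-O5 break, and C6-C1 rises to a double bond. The products are the allene `C=C=C(C)C` and acetic acid `CC(=O)O`.

The forecaster reasoned that these changes would involve only four atoms and would pass through one cyclic four-centre arrangement. It argued that such an arrangement should carry a penalty, since the migrating carbon would sit between a departing carbon and an arriving oxygen. The forecaster reasoned that no hydrogen transfer would be available to relieve that penalty. The forecaster thought that the methyl groups on C6 would ease the electron deficiency developing at that carbon as the carbon-oxygen bond stretched. The forecaster mistakenly expected the carbonyl oxygen on C4 to accept the electrons of the breaking C4-C1 bond, which formally go into the new C6-C1 π bond instead, and it reasoned from that premise that this polar push-pull character would soften the barrier somewhat. From this balance of penalty and softening the forecaster inferred a single figure for the barrier. The forecaster judged that the release of a stable carboxylic acid should supply a good driving force, so the transition state should show no strong shift toward product. The forecaster pictured a central transition state in which C4-C1 would be stretched and C4-O5 partly formed, and it guessed a length for each.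

Now the calculation. Barriers are counted from the minimum at the reactant end of the path; unless something else is named they are given in electronic energy, in the gas phase, at ωB97M-V/def2-TZVP//B3LYP-D3(BJ)/def2-SVP. Across the whole step it gives a 13.4 kcal/mol reaction energy in electronic energy between the minima at the two ends of the path at ωB97M-V/def2-TZVP//B3LYP-D3(BJ)/def2-SVP in the gas phase. The step is uphill between these minima, so the guess of a good driving force does not hold in electronic energy at this level. The climb to the saddle point comes out as a 67.8 kcal/mol barrier in electronic energy above the minimum at the reactant end of the path at ωB97M-V/def2-TZVP//B3LYP-D3(BJ)/def2-SVP in the gas phase. The blind forecast of 55.0 kcal/mol for the barrier in electronic energy above the minimum at the reactant end of the path at ωB97M-V/def2-TZVP//B3LYP-D3(BJ)/def2-SVP in the gas phase was 12.8 kcal/mol too low.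

The transition state has a single imaginary frequency of 380i cm-1. Along the breaking bond to the acetyl carbon the computed path has C4-C1 at 1.50 Å at the reactant end of the path and C4-C1 at 1.65 Å at the transition state. The forecast of 2.05 Å for C4-C1 was 0.40 Å too long. The new bond appears with C4-O5 at 1.56 Å and C4-O5 at 1.35 Å at the product end of the path. The blind forecast of 1.95 Å for C4-O5 at the transition state was 0.39 Å too long. The bond from C6 to the oxygen has C6-O5 at 1.42 Å at the reactant end of the path and C6-O5 at 2.22 Å at the transition state.

Bond orders are Wiberg bond orders in the IAO basis and charges are IAO charges, at B3LYP-D3(BJ)/def2-SVP. The optimised structure has a C4-O5 bond order of 0.71 at the transition state and a C4-C1 bond order of 0.73. The bond order of C6-O5 at the transition state, 0.17, is smaller than that of C4-C1, 0.73. At the link between C1 and C6 the calculation has a C6-C1 bond order of 1.16 at the transition state. Counted as progress, C4-O5 has covered 66% of the way to its product bond order, C4-C1 has covered 29% of the way to its product bond order and C6-O5 has covered 82% of the way to its product bond order. On average the three forming and breaking bonds stand at 59% of their change in bond order. For the motion at the saddle point, C6-O5 makes up 61% of the stretching of the three forming and breaking bonds in the imaginary mode. As for the sequence, along the path C4-O5 changes before C4-C1, and along the path C4-C1 lags behind C6-O5. The path runs in one stage. On the look of the transition state, the blind forecast that the transition state would be central holds: the transition state is central.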